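As drawn, `[N-:9]=[N+:1]=[O:3].CO[C:8]1=[CH:2]CCCC1>>CO[C@:8]12CCCC[C@H:2]1[O:3][N:1]=[N:9]2` places a methoxy group directly on C8 of a six-membered ring and a single hydrogen on C2, the other carbon of the ring double bond. The step drawn here, read from left to right, is a 1,3-dipolar cycloaddition of nitrous oxide to an alkene.

The left side holds two molecules. Nitrous oxide, `[N-:9]=[N+:1]=[O:3]`, is a chain of three atoms, with a formal negative charge on the terminal N9, a formal positive charge on the central N1, and O3 at the other end. In the second molecule, `CO[C:8]1=[CH:2]CCCC1`, four methylene groups complete the ring that contains C2 and C8. The right side holds one molecule, `CO[C@:8]12CCCC[C@H:2]1[O:3][N:1]=[N:9]2`, a fused bicycle. Two bonds are new in it: O3-C2 forms at one alkene carbon and N9-C8 forms at the other. C2-C8 drops to a single bond, and O3-N1 drops to a single bond. The new ring has five atoms, C2, O3, N1, N9 and C8, with a double bond between the two nitrogens, and it shares C2-C8 with the six-membered ring. The formal charges of the left side are gone. C8 now carries two heteroatoms, the methoxy oxygen and N9, while C2 carries O3 and its hydrogen. Both of these carbons are drawn as stereocentres.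

The geometries come from B3LYP-D3(BJ)/def2-SVP and stay the same at both levels; the comparison is of electronic energies in the gas phase; a reaction energy is the difference between the separate, relaxed molecules of the two sides. From B3LYP-D3(BJ)/def2-SVP to ωB97M-V/def2-TZVP this step's reaction energy goes from -4.8 kcal/mol to -10.4 kcal/mol, a shift of -5.6 kcal/mol. Over 152 counted steps of this class, the shift has its median at -5.0 kcal/mol; -6.2 kcal/mol to -3.9 kcal/mol holds eight of ten; among those counted, this step lies inside that span. For a further step in this class, take 5.0 kcal/mol off the value at B3LYP-D3(BJ)/def2-SVP, and the result estimates its reaction energy at ωB97M-V/def2-TZVP, with a margin of 1.2 kcal/mol (how far the span above reaches from its median); what the margin covers is the shift's spread among the counted steps, not the error of either level. For this step the rule yields -4.8 kcal/mol less 5.0 kcal/mol, that is -9.8 kcal/mol, against -10.4 kcal/mol at ωB97M-V/def2-TZVP; the difference, 0.6 kcal/mol, is inside the margin.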